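On seeing `COc1cc2O[C@@H:2]([C:1](C)=[CH2:7])Cc2c(c1[C@@H](C)O)OC.O=C1[N:8]([O:4])C(c2ccccc12)=O>>COc1c2C[C:2](Oc2cc(c1[C@@H](C)O)OC)[C:1](C)=[CH2:7].c1cccc2C([N:8](C(c21)=O)[OH:4])=O` the forecaster thought of one event: the oxygen-centred radical would remove H2 from the ring carbon C2. The reaction is a hydrogen atom transfer to the phthalimide N-oxyl radical. In the drawing C2-H2 breaks and H2-O4 forms, with the former H2 bonded to O4 of the phthalimide oxyl in the products.

The forecaster reasoned that C2 was unusually well set up to give up this hydrogen. It argued that the lone pair of the ring oxygen would stabilise the developing radical, and that the double bond of the isopropenyl group at C1 would add allylic delocalisation. It expected the C2-H2 bond to be considerably weaker than an ordinary tertiary one. The forecaster judged that the five-membered ring would restrict overlap, and that the stabilisation would fall short of additive. It also expected the new H2-O4 bond to be fairly strong. An electrophilic oxygen radical should suit an electron-rich C2-H2 bond, and polar effects should bring the barrier down further. The forecaster argued that a real electronic barrier would remain, since this radical should be much less reactive than an alkoxyl radical. It expected the free energy to add a little more, because soft modes should stiffen at the saddle point. For the geometry, the forecaster pictured a slightly early transition state. It expected the hydrogen to lie roughly between C2 and O4, with the C2-H2 bond only moderately stretched.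

The origin of both energies and geometries is the neural network potential OrbMol v2. The potential was trained to match ωB97M-V with def2-TZVPD. A small network taught on like steps at the potential's target DFT level corrected the electronic energies. Barriers are counted from the complex of both partners, in gas-phase free energy (Grimme's treatment of low modes, 298 K, 1 atm). On the energy balance of the step, the computation finds a -5.4 kcal/mol reaction energy from the first minimum to the last, with the products together as one complex. The climb itself comes out as an activation barrier of 15.7 kcal/mol. The blind forecast of 13.0 kcal/mol for the barrier turned out 2.7 kcal/mol too low. Only one starting arrangement and conformer of the partners was followed.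

The geometry can now be taken bond by bond. The bond joining the ring to the isopropenyl group appears with C1-C2 at 1.51 Å at the path's start, C1-C2 at 1.48 Å in the transition structure and C1-C2 at 1.39 Å at the path's end. In the double bond of that group, the computed lengths are C7-C1 at 1.33 Å at the path's reactant end, C7-C1 at 1.33 Å in the transition structure and C7-C1 at 1.38 Å at the end of the path. On the oxygen side, the phthalimide oxyl shows N8-O4 of length 1.25 Å at the reactant end, N8-O4 at 1.32 Å at the saddle point and N8-O4 at 1.36 Å at the path's end.

That leaves the transferring hydrogen. On its carbon side, the optimised structures give a C2-H2 separation of 1.09 Å at the path's start and C2-H2 at 1.28 Å at the saddle. The guess of 1.28 Å for C2-H2 turned out right to the printed digit. On its oxygen side, the calculation places H2-O4 at 1.28 Å at the saddle point and H2-O4 at 0.98 Å at the end of the path. The blind guess of 1.24 Å for H2-O4 at the saddle point was 0.04 Å too short. Thermal terms were taken from the potential without the correction.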